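Bonds first, in this step: `Brc1ccccc1OC[C:4](c1ccc(N2CCCC2)nc1)=[O:3].[RuH:6]<-1<-2<-3<-4<-5<-6([N](CC[NH2:5]6)S(C)(=O)=O)<-[cH]6[cH]1[cH]5[cH]4[cH]3[cH]62>>Brc1ccccc1OC[C@@H:4](c1ccc(N2CCCC2)nc1)[OH:3].[Ru:6]<-1<-2<-3<-4<-56([N](CC[NH:5]6)S(=O)(=O)C)<-[cH]6[cH]5[cH]4[cH]3[cH]2[cH]16`. As the drawing has it, C4-H6 and O3-H5 form while Ru6-H6 and N5-H5 break. The drawing shows a transfer of two hydrogens, one from ruthenium and one from nitrogen, to a carbonyl group. The ligands on Ru6 at the start include benzene and a mesylated ethylenediamine. Ru6 holds H6 as a hydride, and N5, the amine nitrogen of the diamine, holds H5. The ketone at C4-O3 carries a pyrrolidinylpyridine ring and a bromophenoxymethyl group. The origin of both energies and geometries is the neural network potential OrbMol v2. The two drawn molecules form a single complex at the start and at the end.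

The forecaster saw the drawing, the kind of step, the method and a note on the starting form, but no number. The forecaster reasoned that the hydride on Ru6 and the mildly acidic proton on N5 would reduce the carbonyl in one concerted, asynchronous step through a six-membered ring, with H6 reaching C4 first and O3 taking H5 later. It judged that the mesyl group on the other nitrogen would make the hydride less eager to leave, while making H5 more acidic and stabilising the emerging amido form. It judged the ketone a poor acceptor, as the pyrrolidine pushes electrons through the pyridine ring into C4 and O3, with the aryloxymethyl group offsetting this only slightly. It reasoned that much of the attraction between the aromatic ring on C4 and the benzene ligand would already be present in the pre-organised starting minimum, where the hydrogen bond to O3 had formed, and it therefore expected a modest barrier. It expected a slightly uphill step, as the metal would lose its hydride and the ketone its conjugation, with the new alcohol's contact with the metal fragment recovering only part of that cost. From an uphill step and a reluctant acceptor, it expected a fairly late saddle point.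

In the arrangement computed, the aromatic ring on C4 faces the ring ligand of Ru6. How far had the hydride travelled? C4-H6 is 1.20 Å in the transition structure, and at the transition state Ru6-H6 comes to 2.00 Å. And the proton? N5-H5 comes to 1.17 Å at the transition state, and O3-H5 is 1.34 Å at the saddle. The hydride still bridges metal and carbon at the transition state, nearer to carbon, while the proton is on the move. At the transition state O3-C4 comes to 1.34 Å, and Ru6-N5 is 2.09 Å at the saddle. The angle Ru6-H6-C4 measures 147° at the transition state, and the angle N5-H5-O3 is 168° at the saddle point. No bond lengths are given for the start and the end, as too few were checked. The guess for C4-H6 at the saddle point, 1.50 Å, turned out 0.30 Å too long, and the guess for Ru6-H6 in the transition structure, 1.72 Å, proved 0.28 Å too short.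

OrbMol v2 approximates ωB97M-V/def2-TZVPD, and a small network trained at that level on like steps corrected its electronic energies. The electronic energies contain no zero-point energy, and a hydrogen moves in this step. The measure is gas-phase electronic energy, from the first minimum. The step takes a climb of 15.4 kcal/mol to the saddle point. Just one starting conformer and arrangement of the partners was followed. Counted from the start, the final form is 5.6 kcal/mol higher, and the step carries a return barrier of 9.8 kcal/mol. The forecast of 10.0 kcal/mol for the barrier ended up 5.4 kcal/mol too low. On end minus start the forecaster offered 3.0 kcal/mol, which is 2.6 kcal/mol too low. The path runs through to the alcohol, and it is less sure that no ion pair, with the hydride alone moved, lies on the way behind a saddle point of its own.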